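Let us begin with what the forecaster could see: the structures, the bonds that change, the level, the medium and the question asked. It saw no number from the calculation, so it had no energy, no distance and no bond order to lean on. Here is the step on our board: `NC(=O)/[CH:1]=[CH:2]/[CH:3]=[CH:5]/COC[CH:9]=[CH2:4]>>NC(=O)[C@H:1]1[CH2:4][C@H:9]2COC[C@H:5]2[CH:3]=[CH:2]1`.

As drawn, from left to right, this step is an intramolecular Diels-Alder reaction.

Let us read the drawing slowly. C1 carries the carboxamide group and opens a chain of four carbons, C1, C2, C3 and C5, with double bonds at C2-C1 and C5-C3. C5 carries the tether: a methylene, the ether oxygen and a second methylene, which reaches C9. C9 is double-bonded to the terminal carbon C4. Two bonds form, C5-C9 and C1-C4. C5-C3, C2-C1 and C9-C4 each drop to a single bond, and C3-C2 rises to a double bond. The product as drawn has a six-membered carbocycle holding one double bond, fused to a five-membered ring that holds the ether oxygen.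

Now for the forecaster's reasoning, starting with the height of the barrier. The forecaster reasoned that the carboxamide would deactivate the diene. The forecaster judged the terminal alkene unactivated and the pairing poorly matched. The barrier should then stand higher than for an activated pair, though the tether should preorganise the termini. The forecaster also argued that the most stable reactant conformer would have to rotate into the reactive form. The forecaster inferred a figure for the barrier from these points.

On the geometry, the forecaster expected the short tether to hold C5-C9 close. It expected C1-C4 to stay longer, and it guessed a length for each bond. The forecaster pictured a central transition state, midway between reactant and product.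

Now we turn to the calculation. The saddle point we are discussing is cis at the ring fusion. We take the tethered bond to begin with: the optimised structure has C5-C9 at 2.24 Å at the transition state, and the forecast of 2.15 Å for C5-C9 proved 0.09 Å too short, which counts as a hit. Across the ring, the bond to the amide-bearing carbon comes with C1-C4 at 2.24 Å. The forecast of 2.35 Å for C1-C4 proved 0.11 Å too long, which counts as a hit. C5-C9 at the transition state, 2.24 Å, and C1-C4, 2.24 Å, are about the same. To give those distances a scale, the finished bonds appear as C5-C9 at 1.55 Å at the product end of the path and C1-C4 at 1.54 Å.

Next we want the energies on the board, and we need to fix how to read them: unless the sentence names something else, read every energy as electronic energy at ωB97M-V/def2-TZVP on geometries from B3LYP-D3(BJ)/def2-SVP in the gas phase and every barrier as measured from the reactant at its lowest located minimum. Does the surrounding medium move the climb? Going from the gas phase to the SMD (solvation model based on density) continuum model of toluene at B3LYP-D3(BJ)/def2-SVP, in electronic energy, moves the barrier, counted from the reactant at its lowest located minimum, by 0.4 kcal/mol: the two values count as about the same. Going from the gas phase to the SMD (solvation model based on density) continuum model of acetonitrile at B3LYP-D3(BJ)/def2-SVP, in electronic energy, moves the barrier, counted from the reactant at its lowest located minimum, by 0.2 kcal/mol: the two values count as about the same. Then comes the height itself, across the functionals: the barrier in electronic energy above the reactant at its lowest located minimum in the gas phase, always with the saddle point and the minima on both sides as optimised at B3LYP-D3(BJ)/def2-SVP, comes to 21.0 kcal/mol at B3LYP-D3(BJ)/def2-SVP, 23.4 kcal/mol at B3LYP-D3(BJ)/def2-TZVP, 23.9 kcal/mol at M06-2X/6-311+G(d,p), 25.8 kcal/mol at ωB97X-D/6-311+G(d,p) and 25.5 kcal/mol at ωB97M-V/def2-TZVP. The blind forecast of 26.0 kcal/mol for the barrier in electronic energy above the reactant at its lowest located minimum at ωB97M-V/def2-TZVP//B3LYP-D3(BJ)/def2-SVP in the gas phase proved 0.5 kcal/mol too high, which counts as a hit. Over the whole step, the calculation arrives at a reaction energy that comes to -37.2 kcal/mol in electronic energy between the reactant and the product, each at its lowest located minimum at ωB97M-V/def2-TZVP//B3LYP-D3(BJ)/def2-SVP in the gas phase.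

That leaves the look of the saddle point, and for that we need a scale of bonding: by bond order is meant the Wiberg bond order in the IAO basis, by charge the IAO charge, at B3LYP-D3(BJ)/def2-SVP. The bond order of C5-C9 at the transition state, 0.34, and that of C1-C4, 0.36, are about the same. Along the old diene, the computed structure carries a C3-C2 bond order of 1.41 at the transition state, a C5-C3 bond order of 1.46 and a C2-C1 bond order of 1.43. At the alkene end we find a C9-C4 bond order of 1.52.

How far have the new bonds come? C5-C9 stands at 35% of its change in bond order, and C1-C4 stands at 37% of its change in bond order. C1-C4 and C5-C9 are about equally far along at the transition state, with a synchronicity of 0.97 at the transition state. Tracing the whole route, along the path C1-C4 and C5-C9 change together, and the path has a single stage. The two forming bonds have made 36% of their change in bond order on average at the transition state. As for where the saddle point stands between the two ends, the blind forecast that the transition state would be central does not hold: this is an early transition state.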